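`N#C[C:5]1=[C:4](c2ccc(Cl)cc2)[O:9][C:8](=[O:2])[C:3]1=[O:1]`

A: Start with the drawing. The reactant is a five-membered ring with one oxygen in it. C8 carries O2 outside the ring and sits between the ring oxygen O9 and C3, which carries O1. C5, bonded to C3, bears the cyano group, and C4, between C5 and O9, bears the chlorophenyl group.

B: And the step as drawn?

A: It is `N#C[C:5]1=[C:4](c2ccc(Cl)cc2)[O:9][C:8](=[O:2])[C:3]1=[O:1]>>N#C[C:5]([C:4](c1ccc(Cl)cc1)=[O:9])=[C:3]=[O:1].[C-:8]#[O+:2]`. As drawn, from left to right, this step is a loss of carbon monoxide from a furan-2,3-dione to an alpha-oxoketene.

B: Which bonds have to go?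

A: O9-C8 breaks and C8-C3 breaks, so C8 leaves the ring with O2 as carbon monoxide. In the open chain that remains, O9-C4 rises to a double bond, C5-C4 drops to a single bond and C3-C5 rises to a double bond, while in the carbon monoxide C8-O2 rises to a triple bond.

B: Where were the structures found?

A: The saddle point and the minima on both sides were optimised at B3LYP-D3(BJ)/def2-SVP. Each other level is a single point on those geometries.

B: Then three questions are open. How high is the saddle point at each level, what energy separates the two sides, and how far does each barrier stand from the value at the geometry's own level?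

A: The level is B3LYP-D3(BJ)/def2-SVP in the gas phase, the energies are given in electronic energy and a barrier is counted from the reactant at its lowest located minimum, unless something else is named. In the calculation, the barrier in electronic energy above the reactant at its lowest located minimum in the gas phase, always with the saddle point and the minima on both sides as optimised at B3LYP-D3(BJ)/def2-SVP, comes to 32.7 kcal/mol at B3LYP-D3(BJ)/def2-SVP, 30.9 kcal/mol at B3LYP-D3(BJ)/6-31G(d), 32.1 kcal/mol at M06-2X/6-31G(d), 39.5 kcal/mol at PBE0-D3(BJ)/def2-SVP, 29.2 kcal/mol at ωB97M-V/def2-TZVP and 30.9 kcal/mol at ωB97X-D/6-311+G(d,p).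

B: And the end point, the ketene and carbon monoxide as separate molecules?

A: The geometry's own level gives a reaction energy of 27.0 kcal/mol in electronic energy between the separate, relaxed molecules of the two sides at B3LYP-D3(BJ)/def2-SVP in the gas phase. Next comes a reaction energy of 26.4 kcal/mol in electronic energy between the separate, relaxed molecules of the two sides at B3LYP-D3(BJ)/6-31G(d)//B3LYP-D3(BJ)/def2-SVP in the gas phase. Then comes a reaction energy of 22.9 kcal/mol in electronic energy between the separate, relaxed molecules of the two sides at M06-2X/6-31G(d)//B3LYP-D3(BJ)/def2-SVP in the gas phase. The series continues with a reaction energy of 34.6 kcal/mol in electronic energy between the separate, relaxed molecules of the two sides at PBE0-D3(BJ)/def2-SVP//B3LYP-D3(BJ)/def2-SVP in the gas phase. Then stands a reaction energy of 17.1 kcal/mol in electronic energy between the separate, relaxed molecules of the two sides at ωB97M-V/def2-TZVP//B3LYP-D3(BJ)/def2-SVP in the gas phase. It closes with a reaction energy of 19.0 kcal/mol in electronic energy between the separate, relaxed molecules of the two sides at ωB97X-D/6-311+G(d,p)//B3LYP-D3(BJ)/def2-SVP in the gas phase.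

B: Now set each single-point barrier against the geometry's own level, in the same order.

A: Going from B3LYP-D3(BJ)/def2-SVP to B3LYP-D3(BJ)/6-31G(d)//B3LYP-D3(BJ)/def2-SVP, in electronic energy in the gas phase, lowers the barrier, counted from the reactant at its lowest located minimum, by 1.8 kcal/mol. Going from B3LYP-D3(BJ)/def2-SVP to M06-2X/6-31G(d)//B3LYP-D3(BJ)/def2-SVP, in electronic energy in the gas phase, moves the barrier, counted from the reactant at its lowest located minimum, by 0.6 kcal/mol: the two values count as about the same. Going from B3LYP-D3(BJ)/def2-SVP to PBE0-D3(BJ)/def2-SVP//B3LYP-D3(BJ)/def2-SVP, in electronic energy in the gas phase, raises the barrier, counted from the reactant at its lowest located minimum, by 6.8 kcal/mol.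

B: And the remaining two?

A: Going from B3LYP-D3(BJ)/def2-SVP to ωB97M-V/def2-TZVP//B3LYP-D3(BJ)/def2-SVP, in electronic energy in the gas phase, lowers the barrier, counted from the reactant at its lowest located minimum, by 3.5 kcal/mol. Going from B3LYP-D3(BJ)/def2-SVP to ωB97X-D/6-311+G(d,p)//B3LYP-D3(BJ)/def2-SVP, in electronic energy in the gas phase, lowers the barrier, counted from the reactant at its lowest located minimum, by 1.8 kcal/mol.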